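Start at the reactant end of the path, and trust only what the drawing can prove. The reaction as drawn is `[H]/[N:2]=[N:7]/[C:4](C)(C)[C:8](=O)OC>>CO[C:8](=O)[NH:2][N:7]=[C:4](C)C`. Read the left side atom by atom. N2 carries the hydrogen and is joined by a double bond to N7. N7 is joined to C4, and C4 bears two methyl groups and the ester carbon C8. Now read the right side the same way. The hydrogen is still on N2, the ester carbon C8 now sits on N2, and C4 has kept its two methyl groups. So the ester group has moved from C4 to N2. Count the changes and check each against the drawing. N2-C8 forms. C8-C4 breaks. C4-N7 rises to a double bond. N2-N7 drops to a single bond. That makes one bond formed, one broken and two that change their order, all among the atoms N2, N7, C4 and C8. At the transition state these reacting atoms form a ring of four atoms.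

A drawing stops at connectivity, and numbers need their terms named. Unless something else is named, an energy here is an electronic energy at B3LYP-D3(BJ)/def2-SVP in the gas phase, and a barrier is counted from the minimum at the reactant end of the path. For the bonds, by bond order is meant the Wiberg bond order in the IAO basis.

Take the bond that forms and the bond that breaks, N2-C8 and C8-C4. What are their lengths and bond orders on the climb? 27% into the stretch of the path in which the bonds change, the electronic energy at B3LYP-D3(BJ)/def2-SVP in the gas phase stands at 36.8 kcal/mol above the minimum at the reactant end of the path; N2-C8 is 1.85 Å long (bond order 0.32), C8-C4 is 1.69 Å long (0.81).

Where does the transition state lie? The transition state comes at 59% of the stretch of the path in which the bonds change. How much of the change in bond order has happened there? The two forming and breaking bonds have made 61% of their change in bond order at the transition state, on average: by that measure (under 40% early, over 60% late) it is late; where it lies on the way, in per cent of the stretch, is another measure. And what do N2-C8 and C8-C4 measure at that same spot? 59% into the stretch of the path in which the bonds change, the electronic energy at B3LYP-D3(BJ)/def2-SVP in the gas phase stands at 57.6 kcal/mol above the minimum at the reactant end of the path; N2-C8 is 1.54 Å long (bond order 0.78), C8-C4 is 1.98 Å long (0.44). The point at 59% of that stretch is not the path's end: its energy stands 76.1 kcal/mol above the minimum at the product end of the path. The calculation gives a reaction energy of -18.5 kcal/mol in electronic energy between the minima at the two ends of the path at B3LYP-D3(BJ)/def2-SVP in the gas phase.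

How high is the saddle point above the reactant end? The climb comes out as a barrier of 57.6 kcal/mol in electronic energy above the minimum at the reactant end of the path at B3LYP-D3(BJ)/def2-SVP in the gas phase. Beside it stands a barrier of 63.0 kcal/mol in electronic energy above the minimum at the reactant end of the path at ωB97M-V/def2-TZVP//B3LYP-D3(BJ)/def2-SVP in the gas phase. The path has a single stage.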